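I start with the drawings. Two molecules: `C[Si](C)(C)[C@H:9]1[CH:4]=[CH:6][O:5]1` and `CC[C@H:9]1[CH:4]=[CH:6][O:5]1`. Each holds a ring of four atoms: C9, C4, C6 and O5. O5 is bonded to both C9 and C6. C4 and C6 share the double bond of the ring. C9 carries the group that varies: trimethylsilyl in one member, ethyl in the other. Nothing else differs.

Now the reaction: `C[Si](C)(C)[C@H:9]1[CH:4]=[CH:6][O:5]1>>C[Si](C)(C)/[CH:9]=[CH:4]/[CH:6]=[O:5]`. O5-C9 breaks. O5-C6 rises to a double bond. C4-C9 rises to a double bond. C6-C4 drops to a single bond. The ring is gone, and I have an open chain with an aldehyde at C6. C9 loses its bond to O5, so the change sits right on a reacting atom.

What would the group do there? The forecaster reasoned that ethyl would be a mild donor, close to a neutral reference. It reasoned that trimethylsilyl would be different in kind. The carbon-silicon bond should be a strong sigma donor. The forecaster mistakenly took that bond to be well placed to push electrons into the antibonding orbital of the breaking O5-C9 bond, but these bonds share C9, and the usual hyperconjugation needs silicon on a neighbouring carbon. The forecaster expected this supposed donation to weaken O5-C9 in the reactant and to stabilise the transition state. The forecaster expected the trimethylsilyl member to have the lower barrier. It expected no dramatic gap, and it expected the ring itself to dominate the bond breaking.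

Now I need energies. The level is ωB97M-V/def2-TZVP//B3LYP-D3(BJ)/def2-SVP in the gas phase and the energies are given in electronic energy, unless something else is named; a barrier is counted from the reactant at its lowest located minimum. On the order of the two members, the blind forecast that the trimethylsilyl member would have the lower barrier does not hold: the barrier in electronic energy above the reactant at its lowest located minimum at ωB97M-V/def2-TZVP//B3LYP-D3(BJ)/def2-SVP in the gas phase for the trimethylsilyl member, 28.3 kcal/mol, is higher than that for the ethyl member, 25.8 kcal/mol. Set side by side, the barrier in electronic energy above the reactant at its lowest located minimum at ωB97M-V/def2-TZVP//B3LYP-D3(BJ)/def2-SVP in the gas phase of the ethyl member lies 2.5 kcal/mol below that of the trimethylsilyl member. The blind forecast of 2.5 kcal/mol for the gap by which the trimethylsilyl member would lie below the other, both barriers taken in electronic energy above the reactant at its lowest located minimum at ωB97M-V/def2-TZVP//B3LYP-D3(BJ)/def2-SVP in the gas phase, came out 5.0 kcal/mol too large.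

I turn to the two transition states. The group sits on C9, and the bond that breaks there is O5-C9. That is the bond I ask about next. The bond orders are of Wiberg's kind, in the IAO basis, at B3LYP-D3(BJ)/def2-SVP. For this bond, the two members are about the same in the O5-C9 distance and the share of its change in bond order that O5-C9 has made, all at the transition state. I commit to that and move on to the place of the saddle point on the path. The transition state is central in both members.

Then I ask where the step ends. I set the open chain against the ring. The reaction energy in electronic energy between the separate, relaxed molecules of the two sides at ωB97M-V/def2-TZVP//B3LYP-D3(BJ)/def2-SVP in the gas phase for the trimethylsilyl member, -27.5 kcal/mol, is lower than that for the ethyl member, -25.5 kcal/mol. One more pair of barriers remains. The barrier in electronic energy above the reactant at its lowest located minimum at B3LYP-D3(BJ)/def2-SVP in the gas phase for the trimethylsilyl member, 25.4 kcal/mol, is higher than that for the ethyl member, 23.3 kcal/mol.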